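`C[Si](C)(C)[C@H:9]1[CH:6]=[CH:7][O:8]1>>C[Si](C)(C)/[CH:9]=[CH:6]/[CH:7]=[O:8]`

`Clc1ccc([C@@H:9]2[CH:6]=[CH:7][O:8]2)cc1>>Clc1ccc(/[CH:9]=[CH:6]/[CH:7]=[O:8])cc1`

One class holds both reactions shown: taken from left to right as drawn, either one is a four-electron ring opening of a 2H-oxete.

The trimethylsilyl member and the 4-chlorophenyl member share one reacting core, the atoms C9, C6, C7 and O8, and the same bonds change between them. On the left-hand side of each reaction these four atoms form a four-membered ring, closed by O8-C9, with a double bond between C6 and C7. C9 is the saturated ring carbon and carries the varied group. On the right-hand side of each reaction stands an open chain with an aldehyde group at its end: C7 bears the doubly bonded O8, and C6 and C9 are joined by a double bond. O8-C9 breaks, and the ring is gone. C6-C9 rises to a double bond, O8-C7 rises to a double bond, and C7-C6 drops to a single bond. The one group that is changed is the substituent on C9: a trimethylsilyl group, attached through silicon, in the trimethylsilyl member, and a 4-chlorophenyl group, attached through a ring carbon, in the 4-chlorophenyl member. On both sides this group sits directly on C9, an atom whose bonds change. The chlorine of the 4-chlorophenyl group stands further off, at the far end of the benzene ring.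

The same structures, those optimised at B3LYP-D3(BJ)/def2-SVP, are used at both levels; lower means further towards the negative; at 1.0 kcal/mol or less apart, two reaction energies are too close to call; the four reaction energies are electronic energies, computed for the gas phase; right-hand side less left-hand side, taken between the reactant and the product, each at its lowest located minimum: that is either member's reaction energy.

The trimethylsilyl member's reaction energy at M06-2X/def2-TZVP amounts to -27.1 kcal/mol, the 4-chlorophenyl member's to -28.8 kcal/mol; the difference comes to 1.7 kcal/mol, and the lower value belongs to the 4-chlorophenyl member.

For the reaction energy at ωB97M-V/def2-TZVP the calculation returns -27.5 kcal/mol for the trimethylsilyl member and -28.3 kcal/mol for the 4-chlorophenyl member; with a difference of 0.8 kcal/mol no lower member is named.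

The 4-chlorophenyl member's reaction energy less the trimethylsilyl member's equals the energy of an exchange on paper, in which the 4-chlorophenyl member's reaction runs forwards and the trimethylsilyl member's backwards.

Putting ωB97M-V/def2-TZVP in place of M06-2X/def2-TZVP shifts the trimethylsilyl member's reaction energy by -0.4 kcal/mol and the 4-chlorophenyl member's by +0.5 kcal/mol; with its sign, the difference is -1.7 kcal/mol before and -0.8 kcal/mol after the change, 0.9 kcal/mol apart.

From 263 reactions of this class 367 pairs were formed and counted: this change of level shifts a reaction energy by 0.3 kcal/mol and the difference within a pair by 0.4 kcal/mol, median sizes; in eight pairs out of ten the difference changes by at most 0.8 kcal/mol; for the 295 pairs that can be ranked at M06-2X/def2-TZVP, the ranking at ωB97M-V/def2-TZVP is the same in 279, reversed in none and too close to call in 16; this pair is one of the pairs counted for the class.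

On a further pair from this class, take the difference as it stands at M06-2X/def2-TZVP and use that value at ωB97M-V/def2-TZVP: eight pairs out of ten stay within 0.8 kcal/mol; in 279 of the 295 ranked pairs the lower member stays the same; for a single reaction energy the median shift, 0.3 kcal/mol, is not above the 0.4 kcal/mol by which a difference changes; agreement between the two settings is counted; the accuracy of either level is a separate matter.

Carried over unchanged, this pair's difference would be off by 0.9 kcal/mol, outside the 0.8 kcal/mol allowed; at M06-2X/def2-TZVP the lower reaction energy belongs to the 4-chlorophenyl member; at ωB97M-V/def2-TZVP the call is too close.

How often such an estimate holds was counted on some computed cases of the class; for further cases it may hold less often.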